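Student: How do these two molecules become one ring, and what does that cost?

Tutor: How high is the barrier to that ring closure? Start from the drawing: `CC(=O)[CH:7]=[N+:4]=[N-:2].CN(C)[C:6]#[N:5]>>CC(=O)[C@@H:7]1[N:4]=[N:2][N:5]=[C:6]1N(C)C`. The step drawn here, read from left to right, is a 1,3-dipolar cycloaddition of a diazo compound to a nitrile. Partner A is `CC(=O)[CH:7]=[N+:4]=[N-:2]`, which bears N2, N4 and C7, and partner B is `CN(C)[C:6]#[N:5]`, which bears N5 and C6.

Look at the atoms that must connect. Two bonds form: C7-C6 and N2-N5. As drawn, no bond breaks. C7-N4 drops to a single bond, and C6-N5 goes from a triple to a double bond. The product holds a five-membered ring. Now look at the neighbours of the reacting atoms: C7 bears a hydrogen and the carbonyl group, and C6 bears the dimethylamino group. That leaves several open questions. How long are the new bonds at the transition state? How far has each come? Which partner gives electrons? What does it cost to bend each partner into shape?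

Begin with the lengths. The optimised transition state, a ring of five reacting atoms, has C7-C6 at 2.08 Å and N2-N5 at 2.14 Å at the transition state. The path ends with C7-C6 at 1.51 Å at the product end of the path and N2-N5 at 1.39 Å.

By bond order is meant the Wiberg bond order in the IAO basis, by charge the IAO charge, at B3LYP-D3(BJ)/def2-SVP. How far has each new bond come? The transition state carries a C7-C6 bond order of 0.40 at the transition state and an N2-N5 bond order of 0.33. C7-C6 stands at 41% of its change in bond order, and N2-N5 stands at 29% of its change in bond order. The bonds of the old framework stand at a C7-N4 bond order of 1.16, a C6-N5 bond order of 2.30 and an N4-N2 bond order of 2.34. Where between reactants and product does this point lie? This is an early transition state. Does an intermediate interrupt the way? The path has a single stage.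

Which way does charge move? Partner A has given up 0.13 e of charge at the transition state, and partner B has taken up 0.13 e of charge at the transition state. And the frontier orbitals? The gap from the HOMO of partner A to the LUMO of partner B at B3LYP-D3(BJ)/def2-SVP, 7.9 eV, is larger than the gap from the HOMO of partner B to the LUMO of partner A at B3LYP-D3(BJ)/def2-SVP, 4.5 eV.

Now the energies. Unless something else is named, an energy here is an electronic energy at ωB97M-V/def2-TZVP on geometries from B3LYP-D3(BJ)/def2-SVP in the gas phase, and a barrier is counted from the separated molecules. What do the partners pay to reach their shapes, and what do they get back? The 25.9 kcal/mol of electronic energy to distort partner A, the 16.5 kcal/mol of electronic energy to distort partner B and the electronic interaction energy of -22.5 kcal/mol between them add up to the barrier of 19.9 kcal/mol in electronic energy above the separated molecules at B3LYP-D3(BJ)/def2-SVP in the gas phase.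

So how high is the barrier? The calculation gives a barrier in electronic energy above the separated molecules at ωB97M-V/def2-TZVP//B3LYP-D3(BJ)/def2-SVP in the gas phase that comes to 23.7 kcal/mol. And where does the step end? The ring closes with a reaction energy of -20.0 kcal/mol in electronic energy between the separate, relaxed molecules of the two sides at ωB97M-V/def2-TZVP//B3LYP-D3(BJ)/def2-SVP in the gas phase.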